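`CC(=O)O/[CH:4]=[CH:6]/[CH:5]=[CH2:1].C=C[CH:3]=[O:7]>>C=C[C@@H:3]1[C@@H:4](OC(C)=O)[CH:6]=[CH:5][CH2:1][O:7]1`

`C/[CH:4]=[CH:6]/[CH:5]=[CH2:1].C=C[CH:3]=[O:7]>>C=C[C@@H:3]1[C@@H:4](C)[CH:6]=[CH:5][CH2:1][O:7]1`

The pair shown is made of two reactions of a single class: from left to right as drawn, a hetero-Diels-Alder reaction of a diene with a heterodienophile each time.

One group separates the two drawings: the acetoxy member has an acetoxy group where the methyl member has a methyl group. On the left-hand side of each reaction stand two separate molecules: an open-chain diene running C4, C6, C5, C1, and an aldehyde whose carbon C3 carries a vinyl group and a double bond to O7. On the right-hand side stands one molecule, a six-membered ring of O7, C3, C4, C6, C5 and C1. Counting bonds is the quickest way to read the change, and it is the same count for both reactions. Two new bonds appear: C4-C3 forms and C1-O7 forms. C4-C6 drops to a single bond, C5-C1 drops to a single bond, and C3-O7 drops to a single bond. C6-C5 rises to a double bond, the one double bond in the ring. The changed group sits directly on C4 on both sides, an atom whose bonds change. On the left-hand side C4 is the end carbon of the diene, double-bonded to C6. On the right-hand side it is a ring carbon bonded to C3 and C6.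

What is compared throughout is the electronic reaction energy in the gas phase; the four numbers rest on the structures optimised at B3LYP-D3(BJ)/def2-SVP; one definition serves both members: right-hand side less left-hand side, taken between the separate, relaxed molecules of the two sides; a difference of 1.0 kcal/mol or less is too close to call; above that, the lower reaction energy is the more negative or less positive one.

At M06-2X/def2-TZVP, -23.5 kcal/mol is computed as the reaction energy of the acetoxy member, -22.8 kcal/mol as that of the methyl member; the two differ by 0.7 kcal/mol: too close to call.

Taken at ωB97M-V/def2-TZVP, the reaction energy is -23.8 kcal/mol in the acetoxy member's case and -22.5 kcal/mol in the methyl member's: the acetoxy member is lower in reaction energy by 1.3 kcal/mol.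

The difference, the methyl member's reaction energy less the acetoxy member's, is itself a reaction energy: that of a formal exchange, the methyl member's reaction run forwards and the acetoxy member's run backwards.

The shifts from M06-2X/def2-TZVP to ωB97M-V/def2-TZVP are -0.3 kcal/mol (the acetoxy member) and +0.3 kcal/mol (the methyl member); the difference was +0.7 kcal/mol and becomes +1.3 kcal/mol: a change of 0.6 kcal/mol.

For this class the count runs over 527 pairs, which draw on 530 reactions: one reaction energy shifts by 0.7 kcal/mol and a pair's difference by 0.2 kcal/mol (median sizes); in eight pairs out of ten the difference changes by 0.5 kcal/mol at most; a lower member is named at M06-2X/def2-TZVP in 373 pairs; at ωB97M-V/def2-TZVP that member stays lower in 354, gives way in none, and the call is too close in 19; this pair was itself counted.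

In the case of one more pair from this class, the difference at M06-2X/def2-TZVP is kept as the estimate at ωB97M-V/def2-TZVP, with 0.5 kcal/mol either way covering eight cases out of ten; the ranking is kept in 354 of 373 ranked pairs; one reaction energy alone shifts by 0.7 kcal/mol in the median, at least double the 0.2 kcal/mol of a difference; the counts compare one setting with the other and give no verdict on either level.

Held against that rule, this pair's difference changes by 0.6 kcal/mol, outside the rule's 0.5 kcal/mol; no ranking can be given at M06-2X/def2-TZVP; at ωB97M-V/def2-TZVP the acetoxy member is the lower.

How often such an estimate holds was counted on some computed cases of the class; for further cases it may hold less often.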